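`Fc1cccc([N:8]=[N+:5]=[N-:1])c1.CC(=O)N[C:9](C)=[CH2:3]`

Two bonds have to be made in this step, N8-C9 and N1-C3, and no atom is lost on the way: `Fc1cccc([N:8]=[N+:5]=[N-:1])c1.CC(=O)N[C:9](C)=[CH2:3]>>CC(=O)N[C@:9]1(C)[N:8](c2cccc(F)c2)[N:5]=[N:1][CH2:3]1`. As drawn, from left to right, this step is a 1,3-dipolar cycloaddition of an azide to an alkene. Partner A is `[N-:1]=[N+:5]=[N:8]c1cccc(F)c1`, which bears N1, N5 and N8, and partner B is `[CH2:3]=[C:9](C)NC(C)=O`, which bears C3 and C9.

What stands on the reacting atoms? N8 carries the benzene ring, whose fluorine sits meta to it. C9 carries a methyl group and the nitrogen of the acetamide group, and C3 is the bare methylene end. The terminal nitrogen N1 has to reach C3, and N8 has to reach C9. N8-N5 drops to a single bond, and C9-C3 drops to a single bond. The product holds a five-membered ring, in which C9 is bonded to N8, C3, the methyl carbon and the amide nitrogen.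

What has to be known first? Do the two new bonds belong to a single passage, or does an intermediate lie between them? The path runs in one stage. The saddle point has a single imaginary frequency of 379i cm-1.

How long are the new bonds at that point? The optimised structure has N8-C9 at 2.33 Å and N1-C3 at 1.97 Å at the transition state. A length alone leaves open how much bonding has developed, and a second measure is needed. Bond orders are Wiberg bond orders in the IAO basis and charges are IAO charges, at B3LYP-D3(BJ)/def2-SVP.

Which of the two has come further? The bond order of N1-C3 at the transition state, 0.47, is larger than that of N8-C9, 0.23. In terms of progress, N8-C9 has covered 25% of the way to its product bond order at the transition state, while N1-C3 has covered 47% of the way to its product bond order. Along the path N8-C9 lags behind N1-C3, with a synchronicity of 0.69 at the transition state. And what does the motion across the saddle point involve? N1-C3 makes up 82% of the stretching of the two forming bonds in the imaginary mode.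

Where does this point lie between the two ends? The saddle point is early, and the two forming bonds have made 36% of their change in bond order on average at the transition state.

Electrons also have to move between the two molecules. Which partner gives them? Partner B has given up 0.22 e of charge at the transition state. The frontier orbitals point the same way: the gap from the HOMO of partner B to the LUMO of partner A at B3LYP-D3(BJ)/def2-SVP, 4.8 eV, is smaller than the gap from the HOMO of partner A to the LUMO of partner B at B3LYP-D3(BJ)/def2-SVP, 6.4 eV.

How high is the climb, then? What follows is free energy (low modes after Grimme, 1 atm) at ωB97M-V/def2-TZVP on geometries from B3LYP-D3(BJ)/def2-SVP in the gas phase, with each barrier counted from the complex of the two partners, wherever nothing else is named. The calculation gives a barrier that comes to 27.1 kcal/mol in free energy (low modes after Grimme, 1 atm) above the complex of the two partners at ωB97M-V/def2-TZVP//B3LYP-D3(BJ)/def2-SVP in the gas phase.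

And where does the step end? It closes with a reaction energy that comes to -15.9 kcal/mol in free energy (low modes after Grimme, 1 atm) between the minima at the two ends of the path at ωB97M-V/def2-TZVP//B3LYP-D3(BJ)/def2-SVP in the gas phase.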